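The bonds that have to be made and broken are read off the reaction `C[C:5](C)=[NH:8].C1[CH2:4][CH:2]1[OH:3]>>C[C:5](C)([NH2:8])[CH2:4]C[CH:2]=[O:3]`: C4-C5 and H3-N8 form, while C2-C4 and O3-H3 break. What is called its class here: steps of two public data sets, computed anew, whose bonds form, break and change in order between the same elements and in the same pattern as this one's. One molecule is the imine of acetone, `C[C:5](C)=[NH:8]`. Its C5 carries two methyl groups and a double bond to N8, and N8 carries one unnamed hydrogen. The other molecule is cyclopropanol, `[OH:3][CH:2]1C[CH2:4]1`, a three-membered ring of C2, C4 and one unlabelled methylene carbon. C2 carries the hydroxyl group, made up of O3 and H3, and one hydrogen of its own. C4 is a methylene carbon with two hydrogens. Of the three ring bonds, C2-C4 is lost in this step, and the two bonds to the unlabelled carbon remain. In the same step, C4-C5 forms between the two molecules, and H3 leaves O3 to form H3-N8. C2-O3 rises to a double bond, and C5-N8 drops to a single bond. At the saddle point the reacting atoms C2, O3, H3, N8, C5 and C4 form a ring of six atoms. The product, `C[C:5](C)([NH2:8])[CH2:4]C[CH:2]=[O:3]`, is an open chain with a new C4-C5 bond: C5 now bears an amino group, two methyl groups and C4, and C2 is the carbon of an aldehyde group. Gas phase, electronic energies, barriers from the separated molecules; the geometries come from B3LYP-D3(BJ)/def2-SVP. Between M06-2X/def2-TZVP and ωB97M-V/def2-TZVP this step's barrier moves by -0.6 kcal/mol: from 30.0 kcal/mol to 29.4 kcal/mol. The class's own record, 130 steps computed alike: a median move of +0.6 kcal/mol, eight of ten from -0.6 kcal/mol to +1.4 kcal/mol: this step lies at the lower edge of that span. A next step of this class computed alike: its barrier at M06-2X/def2-TZVP plus the class's median, give or take 1.2 kcal/mol, is what to expect at ωB97M-V/def2-TZVP: it held in eight of ten or more of these steps. For this step too the sum came within the allowance: 30.6 kcal/mol, 1.2 kcal/mol from its barrier at ωB97M-V/def2-TZVP; taken as it is, the barrier at M06-2X/def2-TZVP misses that at ωB97M-V/def2-TZVP by 0.6 kcal/mol; this step is one of the 130 steps counted.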